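Every bond of molecule A, `c1(c[cH:3][c:5]([c:1](C)c1)-[c:4]1[cH:8]s/c(=N/C(c2ccccc2)=O)[n:6]1[CH3:7])C`, and of molecule B, `[cH:11]1cc(OCCCN2CCCCC2)c[c:12]([CH3:14])[c:15]1-[c:16]1[c:10](C)c2n([cH:13]1)cccc2`, stays in place on both sides of the step. Each shows a turn about the bond linking two aromatic rings, through the plane. Each axis starts on a benzene ring and ends on a ring that contains nitrogen. Behind the energies and geometries stands OrbMol v2, a neural network potential. The partner rings differ at the axis: in molecule A, C4 is bonded to the ring nitrogen N6 and to C8, and C8 is bonded to the ring sulfur, whereas in molecule B, C16 is bonded to carbons alone. There, C13 is bonded to the nitrogen shared by the fused rings, and C10 to the carbon they share. Next to the axis of molecule A, N6 bears a methyl group, C8 bears a hydrogen, C1 bears a methyl group and C3 bears a hydrogen. Around C15-C16 of molecule B, C12 bears a methyl group, C11 bears a hydrogen, C10 bears a methyl group and C13 bears a hydrogen. In the flat form of molecule A N6 lines up with C3, and C8 with C1. In the flat form of molecule B C12 lines up with C13, and C11 with C10. On every edge of both molecules, then, an atom carrying a methyl group meets an atom carrying a hydrogen. In the form it leaves the angle between the two ring planes of molecule A is about 70°, at the saddle point 13°, in the form it reaches about 65°. H7 belongs to the methyl group on N6, and H3 sits on C3. On the edge where N6 of molecule A faces C3, the closest contact at the transition state is H7···H3 at 1.90 Å. Gas-phase electronic energy is meant, counted from the first minimum. The passage demands a 14.6 kcal/mol barrier for molecule A. A single starting conformer stands behind each barrier. The second minimum of molecule A sits 1.3 kcal/mol above the first. The potential was built to copy ωB97M-V/def2-TZVPD. At the transition state the twist of one ring against the other of molecule B comes to 0°; it is about 60° in the form it leaves and about 55° in the form it reaches. H14 belongs to the methyl group on C12, and H13 sits on C13. Where C12 of molecule B passes C13, H14···H13 closes to 2.05 Å at the transition state. The passage here takes a climb of 6.4 kcal/mol to the saddle point for molecule B. One transition state was found for each molecule, and more may exist. The end minus the start of molecule B is 0.6 kcal/mol, too little to call one the lower. Molecule A has the higher barrier, 8.2 kcal/mol above that of molecule B. Molecule A carries a benzoyl group on a nitrogen outside the ring, attached to the ring carbon between N6 and sulfur, and molecule B carries an ether chain ending in a piperidine ring on its benzene ring. The molecules differ in more than the groups beside the axis.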